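`Cl[C:4]#[N+:1][O-:3].CO/[CH:2]=[CH:8]\C`

I start with the ring in which the bonds change: at the saddle point the reacting atoms C4, N1, O3, C8 and C2 form a ring of five atoms. Three of them come from one molecule, `Cl[C:4]#[N+:1][O-:3]`. There C4 carries the chlorine, N1 has the formal positive charge, O3 the negative one. The other two come from `CO/[CH:2]=[CH:8]\C`. C2 carries the methoxy group, C8 the methyl group, and a double bond joins them.

Now I pair the ends. The product is `CO[C@H:2]1[C:4](Cl)=[N:1][O:3][C@H:8]1C`. I read it atom by atom. C2 is bonded to C4. C8 is bonded to O3. So two bonds form: C4-C2 forms, and O3-C8 forms. Nothing is marked as breaking. The triple bond C4-N1 drops to a double bond. The double bond C2-C8 drops to a single bond. The formal charges on N1 and O3 are gone in the product. The chlorine stays on C4, the methoxy group stays on C2, the methyl group stays on C8. That is the whole step as drawn.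

What is open? How high is the barrier? How much energy does the ring closure set free? And how does the answer depend on the level that is asked?

I need a convention before any energy: the level is B3LYP-D3(BJ)/def2-SVP in the gas phase and the energies are given in electronic energy, unless something else is named; a barrier is counted from the separated molecules. The saddle point and the minima on both sides were optimised at that level; every other level is a single point on those geometries.

I take the geometry's own level to begin with. The climb comes out as a 6.0 kcal/mol barrier in electronic energy above the separated molecules at B3LYP-D3(BJ)/def2-SVP in the gas phase. Across the step the calculation finds a -51.4 kcal/mol reaction energy in electronic energy between the separate, relaxed molecules of the two sides at B3LYP-D3(BJ)/def2-SVP in the gas phase.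

Next, the same functional name with the other basis set. I get a 3.4 kcal/mol barrier in electronic energy above the separated molecules at B3LYP-D3(BJ)/6-31G(d)//B3LYP-D3(BJ)/def2-SVP in the gas phase. As for the shift, set against B3LYP-D3(BJ)/def2-SVP, B3LYP-D3(BJ)/6-31G(d)//B3LYP-D3(BJ)/def2-SVP lowers the barrier, counted from the separated molecules, by 2.5 kcal/mol, both in electronic energy in the gas phase. The step as a whole has a -57.1 kcal/mol reaction energy in electronic energy between the separate, relaxed molecules of the two sides at B3LYP-D3(BJ)/6-31G(d)//B3LYP-D3(BJ)/def2-SVP in the gas phase.

Now the next name. Here stands an 11.8 kcal/mol barrier in electronic energy above the separated molecules at M06-2X/6-311+G(d,p)//B3LYP-D3(BJ)/def2-SVP in the gas phase. Set against B3LYP-D3(BJ)/def2-SVP, M06-2X/6-311+G(d,p)//B3LYP-D3(BJ)/def2-SVP raises the barrier, counted from the separated molecules, by 5.8 kcal/mol, both in electronic energy in the gas phase. With it comes a -59.0 kcal/mol reaction energy in electronic energy between the separate, relaxed molecules of the two sides at M06-2X/6-311+G(d,p)//B3LYP-D3(BJ)/def2-SVP in the gas phase.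

I keep that basis set and change the name in front. The single points yield a 10.9 kcal/mol barrier in electronic energy above the separated molecules at ωB97X-D/6-311+G(d,p)//B3LYP-D3(BJ)/def2-SVP in the gas phase. Set against B3LYP-D3(BJ)/def2-SVP, ωB97X-D/6-311+G(d,p)//B3LYP-D3(BJ)/def2-SVP raises the barrier, counted from the separated molecules, by 4.9 kcal/mol, both in electronic energy in the gas phase. The two sides are separated by a -56.7 kcal/mol reaction energy in electronic energy between the separate, relaxed molecules of the two sides at ωB97X-D/6-311+G(d,p)//B3LYP-D3(BJ)/def2-SVP in the gas phase.

One level is left. For the step it has a -58.7 kcal/mol reaction energy in electronic energy between the separate, relaxed molecules of the two sides at ωB97M-V/def2-TZVP//B3LYP-D3(BJ)/def2-SVP in the gas phase. For the climb it has a 12.2 kcal/mol barrier in electronic energy above the separated molecules at ωB97M-V/def2-TZVP//B3LYP-D3(BJ)/def2-SVP in the gas phase. Set against B3LYP-D3(BJ)/def2-SVP, ωB97M-V/def2-TZVP//B3LYP-D3(BJ)/def2-SVP raises the barrier, counted from the separated molecules, by 6.2 kcal/mol, both in electronic energy in the gas phase.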